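I start with what is drawn. The first molecule is `[CH:6]#[N+:7][CH2-:8]`. C6 carries one hydrogen and is triple-bonded to N7. N7 bears the formal positive charge. C8 is a methylene end bonded to N7, and it bears the formal negative charge. The second molecule is `C[C:9](C)=[CH:3]C=O`. C9 carries two methyl groups. C3 carries one hydrogen and a formyl group. C9 and C3 share the double bond.

So each molecule offers two carbon ends. Two bonds form on each path, and I see two ways to pair the ends. Path 1 joins C6 to C9 and C8 to C3. Written out, that is `[CH:6]#[N+:7][CH2-:8].C[C:9](C)=[CH:3]C=O>>C[C:9]1(C)[CH:6]=[N:7][CH2:8][C@@H:3]1C=O`. Path 2 joins C6 to C3 and C8 to C9. Written out, that is `[CH:6]#[N+:7][CH2-:8].C[C:9](C)=[CH:3]C=O>>C[C:9]1(C)[CH2:8][N:7]=[CH:6][C@H:3]1C=O`. On either path, the bond between C9 and C3 drops to a single bond, and the triple bond between C6 and N7 drops to a double bond. Each drawn product is a five-membered ring. I commit to these two paths and nothing else.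

Which pairing should have the lower barrier? At this point I have only the structures to go on, so I take up the forecaster's reasoning. The forecaster reasoned that the dipole would act as the electron-rich partner and the alkene as the electron-poor one. It reasoned that C6 would carry the larger share of the nucleophilic character. It argued that C9 should be the electrophilic carbon because the carbonyl would pull density out of the far end of the double bond. It expected that C3 would be the less electrophilic carbon and that the formyl group would stabilize negative charge there. The forecaster thought that path 1 would pair the strongest nucleophile with the strongest electrophile. It reasoned that the slim linear end at C6 would be the least demanding way to reach the gem-dimethyl carbon. It judged that path 2 would be worse on both counts. The forecaster expected that path 1 would have the lower barrier, and it guessed a definite gap between the two barriers.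

Energies are given in electronic energy at ωB97M-V/def2-TZVP//B3LYP-D3(BJ)/def2-SVP in the gas phase, unless something else is named, and a barrier is counted from the separated molecules. On the order of the two paths, the blind forecast that path 1 would have the lower barrier holds: the barrier in electronic energy above the separated molecules at ωB97M-V/def2-TZVP//B3LYP-D3(BJ)/def2-SVP in the gas phase on path 1, 3.2 kcal/mol, is lower than that on path 2, 5.9 kcal/mol. The blind forecast of 3.0 kcal/mol for the gap by which path 1 would lie below the other, both barriers taken in electronic energy above the separated molecules at ωB97M-V/def2-TZVP//B3LYP-D3(BJ)/def2-SVP in the gas phase, came out 0.3 kcal/mol too large, which counts as a hit.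

Now I walk each path up to its saddle point. In both transition states, the formyl group's carbonyl is s-cis to the reacting C9-C3 double bond in the calculation. The bond orders are of Wiberg's kind, in the IAO basis, at B3LYP-D3(BJ)/def2-SVP.

Path 1 comes up now. C6-C9 has made 31% of its change in bond order at the transition state of path 1, and C8-C3 has made 14% of its change in bond order. I note the sequence: at the transition state of path 1, C6-C9 is further along than C8-C3. Taking the pair as one figure, on average the two forming bonds stand at 22% of their change in bond order at the transition state of path 1.

Next I do the same for path 2. C6-C3 has made 19% of its change in bond order at the transition state of path 2, and C8-C9 has made 31% of its change in bond order. As one figure for this pair, on average the two forming bonds stand at 25% of their change in bond order.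

I have both paths in view, and I can state the verdict. Path 1 is favoured over path 2, of the paths computed: the barrier in electronic energy above the separated molecules at ωB97M-V/def2-TZVP//B3LYP-D3(BJ)/def2-SVP in the gas phase of path 1 lies 2.7 kcal/mol below that of path 2.

What tells the two saddle points apart? I ask about position along the path. The transition state is early in both paths. The mean share of their change in bond order that the two forming bonds have made at the transition state of path 2, 25%, and that at the transition state of path 1, 22%, are about the same.

How evenly do the two new bonds share the work? The synchronicity at the transition state of path 2, 0.75, is larger than that at the transition state of path 1, 0.62.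

What about the two products? The reaction energy in electronic energy between the separate, relaxed molecules of the two sides at ωB97M-V/def2-TZVP//B3LYP-D3(BJ)/def2-SVP in the gas phase on path 2, -70.8 kcal/mol, and that on path 1, -71.5 kcal/mol, are about the same.

One check on the two barriers remains. The barrier in electronic energy above the separated molecules at B3LYP-D3(BJ)/def2-SVP in the gas phase on path 1, 0.6 kcal/mol, is lower than that on path 2, 3.3 kcal/mol.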